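Notes to self, one step: `C/[C:5]([N:6]=[N+:4]=[N-:8])=[N:2]\c1ccc(C=O)cc1>>C[c:5]1[n:6][n:4][n:8][n:2]1-c1ccc(C=O)cc1`. The forecaster reasoned that the azide and the imine nitrogen's lone pair stood on the same side of the carbon-nitrogen double bond, so only a small twist would be needed to bring them together.

As drawn, from left to right, this step is an azide-tetrazole ring closure.

Reading the drawing, to keep it straight for later: C5 and N2 are joined by the double bond of the reactant. The methyl group sits on C5 and the para-formylphenyl ring sits on N2. The azide chain runs from C5 through N6 and N4 to N8, its end nitrogen. N2-N8 forms. The drawn product has a five-membered ring that carries both groups.

Back to the forecaster's line of thought. The forecaster expected the main cost to lie in bending the azide out of line and losing its conjugation. It reasoned that N2 would act as the nucleophilic partner attacking N8. The forecaster thought the para formyl group would pull lone-pair density off N2 and raise the barrier somewhat. It expected that effect to be damped because the lone pair on N2 should be only partly conjugated with the arene. The methyl group on C5 was thought to do nothing to hinder closure.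

On the shape of the crossing, the forecaster reasoned that an exergonic closure should reach its transition state early. It expected N2 and N8 to be still well apart there compared with a finished bond, and it expected the azide to be only partly bent.

Now the calculation. How high is the climb? Unless something else is named, an energy here is a free energy (low modes after Grimme, 1 M) at ωB97M-V/def2-TZVP on geometries from B3LYP-D3(BJ)/def2-SVP in the gas phase, and a barrier is counted from the reactant at its lowest located minimum. For this closure the calculation gives a 15.6 kcal/mol barrier in free energy (low modes after Grimme, 1 M) above the reactant at its lowest located minimum at ωB97M-V/def2-TZVP//B3LYP-D3(BJ)/def2-SVP in the gas phase. The blind forecast of 21.0 kcal/mol for the barrier in free energy (low modes after Grimme, 1 M) above the reactant at its lowest located minimum at ωB97M-V/def2-TZVP//B3LYP-D3(BJ)/def2-SVP in the gas phase lies 5.4 kcal/mol over the calculated value.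

Over the whole step there is a reaction energy in free energy (low modes after Grimme, 1 M) between the separate, relaxed molecules of the two sides at ωB97M-V/def2-TZVP//B3LYP-D3(BJ)/def2-SVP in the gas phase that comes to -13.8 kcal/mol.

Next, the geometry of the new bond. The finished ring has an N2-N8 distance of 1.36 Å at the product end of the path. The optimised saddle point has an N2-N8 distance of 2.14 Å at the transition state. The forecast of 2.05 Å for N2-N8 is 0.09 Å shorter than the calculated value and counts as a hit.

That leaves the question of how far each changing bond has come at the saddle point. By bond order is meant the Wiberg bond order in the IAO basis, by charge the IAO charge, at B3LYP-D3(BJ)/def2-SVP. The computed structure carries a bond order of 0.34 for N2-N8 at the transition state, a bond order of 1.17 for C5-N6 and a bond order of 1.65 for N2-C5. The azide end of the chain has a bond order of 2.21 for N4-N8. N2-N8 stands at 26% of its change in bond order. The path runs in one stage. The blind forecast that the transition state would be early holds: the saddle point is early.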